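`CC[n:6]1[n:9][c:2](C2CC2)[o:1][c:8]1=O`

C2-O1 and N6-C8 are the two bonds that break in `CC[n:6]1[n:9][c:2](C2CC2)[o:1][c:8]1=O>>CC[N-:6][N+:9]#[C:2]C1CC1.O=[C:8]=[O:1]`.

The step drawn here, read from left to right, is a loss of carbon dioxide from a 1,3,4-oxadiazol-2(3H)-one to a nitrile imine.

The reactant, `CC[n:6]1[n:9][c:2](C2CC2)[o:1][c:8]1=O`, is built on a five-membered ring of two nitrogen atoms, two carbon atoms and one oxygen atom. The ring runs from N6 to N9, on to C2 and O1, then to C8 and back to N6. N6 carries an ethyl group, and C2 is bound to a ring carbon of a cyclopropyl group. C8 is a carbonyl carbon, with an oxygen atom outside the ring. N9 has its two ring neighbours and carries no substituent. The product side holds no bond between atoms that were unbonded in the reactant. Loss of C2-O1 leaves O1 attached to C8 alone, and loss of N6-C8 separates C8 from the nitrogen that bears the ethyl group. C8 and its two oxygen atoms make up `O=[C:8]=[O:1]`, in which C8-O1 rises to a double bond. The remaining atoms make up the open chain `CC[N-:6][N+:9]#[C:2]C1CC1`, running from the ethyl group through N6 and N9 to C2 and its cyclopropyl group. C2-N9 is drawn there as a triple bond, with a formal positive charge on N9 and a formal negative charge on N6.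

The comparison is of electronic energies in the gas phase; both levels are run on one set of geometries, from B3LYP-D3(BJ)/def2-SVP; a reaction energy is the difference between the separate, relaxed molecules of the two sides. From B3LYP-D3(BJ)/def2-SVP to B3LYP-D3(BJ)/def2-TZVP this step's reaction energy goes from 50.1 kcal/mol to 42.4 kcal/mol: the reaction energy shifts by -7.7 kcal/mol. In this class, with 111 steps counted, the shift has its median at -7.5 kcal/mol; -7.9 kcal/mol to -6.9 kcal/mol holds eight of ten; among those counted, this step lies inside that span. On a further step of the class, its reaction energy at B3LYP-D3(BJ)/def2-SVP less 7.5 kcal/mol stands for the one at B3LYP-D3(BJ)/def2-TZVP, allowing 0.6 kcal/mol, as far as that span reaches from the median; that margin is on the change of level alone. Applied to this step, the rule turns 50.1 kcal/mol into 42.6 kcal/mol (less 7.5 kcal/mol), where B3LYP-D3(BJ)/def2-TZVP gives 42.4 kcal/mol; the two values lie 0.2 kcal/mol apart, inside the margin; without the median shift the two values lie 7.7 kcal/mol apart.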